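`C[C:5](=O)[C@H:2](N)/[C:3](O)=[CH:9]\C`

Four reacting atoms, C2, C3, C9 and C5, make up the ring at the saddle point of the step `C[C:5](=O)[C@H:2](N)/[C:3](O)=[CH:9]\C>>C[C:5](=O)[C@@H:9](C)/[C:3](O)=[CH:2]\N`. Reading the structures from the left, C5 is the carbonyl carbon of an acetyl group and stands on C2. C2 also carries the amino group and is joined to C3, which carries the hydroxyl group and a double bond to C9, and C9 bears the methyl group. On the right, the acetyl group stands on C9, the amino group remains on C2 and the hydroxyl group remains on C3. C5-C9 forms and C2-C5 breaks; C2-C3 rises to a double bond and C3-C9 drops to a single bond. The acetyl group thus passes from one end of a three-carbon unit to the other.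

The saddle point and the minima on both sides were optimised at B3LYP-D3(BJ)/def2-SVP in the gas phase. Both M06-2X/def2-TZVP and ωB97M-V/def2-TZVP enter as single points on those geometries. How high is the barrier to this passage of the acetyl group at each of the three levels? What separates the two ends of the path at each? And by how much does each single-point level differ from the level of the geometry?

Unless something else is named, an energy here is an electronic energy at B3LYP-D3(BJ)/def2-SVP in the gas phase, and a barrier is counted from the minimum at the reactant end of the path. The optimised structures yield a 50.8 kcal/mol barrier in electronic energy above the minimum at the reactant end of the path at B3LYP-D3(BJ)/def2-SVP in the gas phase. One single point gives a 54.1 kcal/mol barrier in electronic energy above the minimum at the reactant end of the path at M06-2X/def2-TZVP//B3LYP-D3(BJ)/def2-SVP in the gas phase. The other single point gives a 55.5 kcal/mol barrier in electronic energy above the minimum at the reactant end of the path at ωB97M-V/def2-TZVP//B3LYP-D3(BJ)/def2-SVP in the gas phase.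

Now the two ends of the path, the reactant on the left and the product on the right. The optimised structures yield a -3.0 kcal/mol reaction energy in electronic energy between the minima at the two ends of the path at B3LYP-D3(BJ)/def2-SVP in the gas phase. The single points give a -1.7 kcal/mol reaction energy in electronic energy between the minima at the two ends of the path at M06-2X/def2-TZVP//B3LYP-D3(BJ)/def2-SVP in the gas phase and a -1.3 kcal/mol reaction energy in electronic energy between the minima at the two ends of the path at ωB97M-V/def2-TZVP//B3LYP-D3(BJ)/def2-SVP in the gas phase.

The remaining question concerns the barrier alone, with each single point set against the optimisation. In electronic energy in the gas phase, the change from B3LYP-D3(BJ)/def2-SVP to M06-2X/def2-TZVP//B3LYP-D3(BJ)/def2-SVP raises the barrier, counted from the minimum at the reactant end of the path, by 3.3 kcal/mol. And in electronic energy in the gas phase, the change from B3LYP-D3(BJ)/def2-SVP to ωB97M-V/def2-TZVP//B3LYP-D3(BJ)/def2-SVP raises the barrier, counted from the minimum at the reactant end of the path, by 4.6 kcal/mol.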